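`NN=[N+:7]=[CH-:6].[H]/N=[CH:4]/C`

Look at four bonds, C6-H4, C6-C4, C4-H4 and C6-N7, in this reaction: `NN=[N+:7]=[CH-:6].[H]/N=[CH:4]/C>>[H]/N=[C:4](/C)[CH2:6]/[N:7]=N/N`. In this step, as in every member of its class, a carbon-carbon bond forms, a carbon-hydrogen bond forms, a carbon-hydrogen bond breaks and a carbon-nitrogen double bond becomes a single bond; the members are steps that start from two molecules, all from a public data set and recomputed here. Of a structure only the changing bonds, and which of them have an atom in common, decide on membership; 10 non-hydrogen atoms is the largest member's size.

What are the two molecules? One is a chain of four heavy atoms: C6 carries one hydrogen and a formal negative charge, and a double bond joins it to N7, which carries a formal positive charge. N7 is doubly bonded in turn to another nitrogen, and that nitrogen holds an amino group at the end of the chain. The other molecule is an imine: C4 bears H4, a methyl group and a double bond to a nitrogen with one hydrogen. What forms at C6? C6-C4 forms, and C6-H4 forms in the same step. What of H4 at C4? C4-H4 breaks. And which carbon-nitrogen double bond is meant? C6-N7 drops to a single bond. At the saddle point three of the four named atoms form a ring, and the other labelled atom lies outside it. What is new in the product? C6 is now a methylene carbon between C4 and N7, bearing the former H4 beside its own hydrogen; C4 bears C6 where H4 stood; and C6 and N7 carry no formal charge.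

In this class two molecules meet at the saddle point; its barriers here are measured from the separated molecules, at B3LYP-D3(BJ)/def2-SVP, on that level's own geometries and harmonic frequencies, each gas ideal at 1 atm, 298.15 K. To the electronic barrier are added the changes in zero-point energy and thermal enthalpy and the entropy term, which is minus the temperature times the change in entropy. In free energy the barrier of this step reads 24.4 kcal/mol, in electronic energy 14.1 kcal/mol: they differ by the correction, +10.3 kcal/mol. Taken alone the entropy term amounts to +11.9 kcal/mol; joining two freely moving molecules into one unit at the saddle point trades translation and rotation for vibration. Counted over 38 of the class's steps, the correction has a median of +9.3 kcal/mol; the middle four fifths reach from +7.8 kcal/mol to +10.6 kcal/mol; the step told here lies inside that range. Adding 9.3 kcal/mol to the electronic barrier of each of these steps gave the one in free energy to within 1.5 kcal/mol in at least four cases in five: the margin to keep. 14.1 kcal/mol plus 9.3 kcal/mol makes 23.4 kcal/mol; computed: 24.4 kcal/mol; the gap, 1.0 kcal/mol, lies inside the margin. This step's electronic barrier is better taken from ωB97M-V/def2-TZVP, which on the same geometries gives 21.5 kcal/mol.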